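`[H]/N=[C:4](/NN)[C:6](=[O:3])[NH:8]C`

Both reactants share one core. C4 bears an imine nitrogen and is joined to C6, the carbonyl carbon of an amide whose nitrogen N8 carries a methyl group. The third substituent on C4 is what differs: a hydrazinyl group in `[H]/N=[C:4](/NN)[C:6](=[O:3])[NH:8]C` and a carbamoyl group in `[H]/N=[C:4](/C(N)=O)[C:6](=[O:3])[NH:8]C`. The varied group therefore sits on a reacting atom, one that forms a new bond and loses an old one. In the same step N8-C4 forms, C6-C4 breaks and N8-C6 breaks, and C6 leaves with O3 as carbon monoxide, `[C-]#[O+]`. What remains is `[H]/N=C(\NC)NN` or `[H]/N=C(\NC)C(N)=O`.

What should the group on C4 do to the barrier? The forecaster reasoned that the attack of the N8 lone pair on C4 would be the decisive event. It reasoned that a carbamoyl group would pull density out of C4 and make that carbon more electrophilic. A hydrazinyl group should already donate its nitrogen lone pair into the imine, and that donation should make C4 resist addition. The forecaster expected the carbamoyl member to have the lower barrier, and it expected a clear gap between the two members.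

Energies are given in electronic energy at ωB97M-V/def2-TZVP//B3LYP-D3(BJ)/def2-SVP in the gas phase, unless something else is named, and a barrier is counted from the minimum at the reactant end of the path. The blind forecast that the carbamoyl member would have the lower barrier holds: the barrier in electronic energy above the minimum at the reactant end of the path at ωB97M-V/def2-TZVP//B3LYP-D3(BJ)/def2-SVP in the gas phase for the carbamoyl member, 75.1 kcal/mol, is lower than that for the hydrazinyl member, 84.2 kcal/mol. In the calculation, the barrier in electronic energy above the minimum at the reactant end of the path at ωB97M-V/def2-TZVP//B3LYP-D3(BJ)/def2-SVP in the gas phase of the hydrazinyl member lies 9.1 kcal/mol above that of the carbamoyl member. On the size of that gap, the blind forecast of 5.0 kcal/mol for the gap by which the carbamoyl member would lie below the other, both barriers taken in electronic energy above the minimum at the reactant end of the path at ωB97M-V/def2-TZVP//B3LYP-D3(BJ)/def2-SVP in the gas phase, came out 4.1 kcal/mol too small. Taken at the level of the geometry itself, the carbamoyl member has a 74.9 kcal/mol barrier in electronic energy above the minimum at the reactant end of the path at B3LYP-D3(BJ)/def2-SVP in the gas phase for the carbamoyl member. The hydrazinyl member comes to an 84.9 kcal/mol barrier in electronic energy above the minimum at the reactant end of the path at B3LYP-D3(BJ)/def2-SVP in the gas phase for the hydrazinyl member.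

What do the two transition states look like? By bond order is meant the Wiberg bond order in the IAO basis, at B3LYP-D3(BJ)/def2-SVP. The hydrazinyl member has lengths of 1.64 Å for N8-C4 and 1.57 Å for C6-C4 and 1.74 Å for N8-C6 at the transition state of the hydrazinyl member, and the carbamoyl member has lengths of 1.63 Å for N8-C4 and 1.54 Å for C6-C4 and 1.81 Å for N8-C6 at the transition state of the carbamoyl member. The transition state is central in both members.

Start with N8-C4, the new bond at the atom that carries the varied group. The two members are about the same in the N8-C4 distance and the share of its change in bond order that N8-C4 has made, all at the transition state.

Next comes C6-C4, the bond that breaks at that same atom. The share of its change in bond order that C6-C4 has made at the transition state of the hydrazinyl member, 16%, is larger than that at the transition state of the carbamoyl member, 10%. N8-C4 is further along than C6-C4 at the transition state of the hydrazinyl member, and at the transition state of the carbamoyl member, N8-C4 is further along than C6-C4.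

Then N8-C6, the bond that breaks at the carbonyl carbon. The share of its change in bond order that N8-C6 has made at the transition state of the carbamoyl member, 59%, is larger than that at the transition state of the hydrazinyl member, 53%, and N8-C6 at the transition state of the carbamoyl member, 1.81 Å, is longer than that bond at the transition state of the hydrazinyl member, 1.74 Å. N8-C6 is further along than C6-C4 at the transition state of the hydrazinyl member, and N8-C6 is further along than C6-C4 at the transition state of the carbamoyl member.

Where does the step end? In the calculation, the reaction energy in electronic energy between the minima at the two ends of the path at ωB97M-V/def2-TZVP//B3LYP-D3(BJ)/def2-SVP in the gas phase for the carbamoyl member, 8.3 kcal/mol, is higher than that for the hydrazinyl member, 6.7 kcal/mol.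

Does the N8-C6 distance at the transition state go along with the barrier here?

In this pair the lower barrier in electronic energy above the minimum at the reactant end of the path at ωB97M-V/def2-TZVP//B3LYP-D3(BJ)/def2-SVP in the gas phase goes with the longer N8-C6 distance at the transition state.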